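What sits at the reacting atoms? The step as drawn is `CC/[CH:5]=[N+:7](/C)[O-:1].C[CH:4]=[CH2:3]>>CC[C@@H:5]1[N:7](C)[O:1][C@@H:4](C)[CH2:3]1`. C5 bears an ethyl group and one hydrogen and is doubly bonded to N7, which carries a methyl group and O1 with its negative formal charge. C4 bears a methyl group, and C3 is the methylene end of the double bond C3-C4. As drawn, from left to right, this step is a 1,3-dipolar cycloaddition of a nitrone to an alkene.

What has to change? C5-C3 forms and O1-C4 forms. C5-N7 drops to a single bond, and C3-C4 drops to a single bond. The product is a ring of five atoms, with an ethyl group on C5 and methyl groups on N7 and C4. This path is the endo one, with methyl as the reference group.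

How high should the climb be, judged from the structures alone? The forecaster reasoned that neither partner carried a conjugating or strongly activating group. The forecaster reasoned that the cost of distorting both fragments would govern the barrier. The forecaster judged the alkene a poor partner with a relatively large frontier-orbital gap. The barrier should sit somewhat above that of an activated alkene. The forecaster reasoned that two pi bonds would give way to two new single bonds. The reaction should run downhill, with no penalty beyond that of a saturated ring of five atoms.

A number needs its terms: unless something else is named, an energy here is an electronic energy at ωB97M-V/def2-TZVP on geometries from B3LYP-D3(BJ)/def2-SVP in the gas phase and a barrier is counted from the separated molecules. For this saddle point the calculation finds a barrier of 15.3 kcal/mol at ωB97M-V/def2-TZVP//B3LYP-D3(BJ)/def2-SVP in the gas phase, in electronic energy, above the separated molecules. The blind forecast of 15.5 kcal/mol for the barrier in electronic energy above the separated molecules at ωB97M-V/def2-TZVP//B3LYP-D3(BJ)/def2-SVP in the gas phase turned out 0.2 kcal/mol too high, which counts as a hit.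

Where else can the count begin? The two partners form a complex, and from it the climb comes out as a barrier of 19.8 kcal/mol at ωB97M-V/def2-TZVP//B3LYP-D3(BJ)/def2-SVP in the gas phase, in electronic energy, above the complex of the two partners.

Does the method matter on fixed structures? Level after level on the same structures (the saddle point and the minima on both sides, from B3LYP-D3(BJ)/def2-SVP), the barrier in electronic energy above the separated molecules in the gas phase reads 10.0 kcal/mol at B3LYP-D3(BJ)/def2-SVP, 15.0 kcal/mol at B3LYP-D3(BJ)/def2-TZVP, 13.1 kcal/mol at PBE0-D3(BJ)/def2-TZVP, 12.3 kcal/mol at ωB97X-D/def2-SVP and 15.3 kcal/mol at ωB97M-V/def2-TZVP. How far does each reading sit from that of the geometry's own level? From B3LYP-D3(BJ)/def2-SVP to B3LYP-D3(BJ)/def2-TZVP//B3LYP-D3(BJ)/def2-SVP the barrier, counted from the separated molecules, rises by 5.0 kcal/mol; both barriers are in electronic energy in the gas phase. Then, from B3LYP-D3(BJ)/def2-SVP to PBE0-D3(BJ)/def2-TZVP//B3LYP-D3(BJ)/def2-SVP the barrier, counted from the separated molecules, rises by 3.1 kcal/mol; both barriers are in electronic energy in the gas phase. Last, from B3LYP-D3(BJ)/def2-SVP to ωB97X-D/def2-SVP//B3LYP-D3(BJ)/def2-SVP the barrier, counted from the separated molecules, rises by 2.3 kcal/mol; both barriers are in electronic energy in the gas phase.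

What does a continuum medium do to the count? At B3LYP-D3(BJ)/def2-SVP, in electronic energy, a conductor-like polarizable continuum model of acetonitrile in place of the gas phase raises the barrier, counted from the separated molecules, by 2.9 kcal/mol. In the same way, at B3LYP-D3(BJ)/def2-SVP, in electronic energy, the SMD (solvation model based on density) continuum model of acetonitrile in place of the gas phase raises the barrier, counted from the separated molecules, by 2.5 kcal/mol. The second solvent comes next: at B3LYP-D3(BJ)/def2-SVP, in electronic energy, a conductor-like polarizable continuum model of toluene in place of the gas phase raises the barrier, counted from the separated molecules, by 1.6 kcal/mol. Then, at B3LYP-D3(BJ)/def2-SVP, in electronic energy, the SMD (solvation model based on density) continuum model of toluene in place of the gas phase raises the barrier, counted from the separated molecules, by 1.7 kcal/mol.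

Where does the step lead? The path shows a -28.5 kcal/mol reaction energy at ωB97M-V/def2-TZVP//B3LYP-D3(BJ)/def2-SVP in the gas phase, in electronic energy, between the minima at the two ends of the path. The same ends show a -23.5 kcal/mol reaction energy at B3LYP-D3(BJ)/def2-SVP in the gas phase, in electronic energy, between the minima at the two ends of the path. The separate molecules show a -34.7 kcal/mol reaction energy at ωB97M-V/def2-TZVP//B3LYP-D3(BJ)/def2-SVP in the gas phase, in electronic energy, between the separate, relaxed molecules of the two sides. The blind forecast of -30.0 kcal/mol for the reaction energy in electronic energy between the separate, relaxed molecules of the two sides at ωB97M-V/def2-TZVP//B3LYP-D3(BJ)/def2-SVP in the gas phase turned out 4.7 kcal/mol too high.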